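`COc1c(OC)cc(-c2cc3[CH2:5][N:6]([CH2:2]CSc3c(OC)c2)[C:4]([CH:3]2CC2)=[O:1])cc1`

The part that moves is the bond C4-N6, which joins the cyclopropyl carbonyl to the ring nitrogen: `COc1c(OC)cc(-c2cc3[CH2:5][N:6]([CH2:2]CSc3c(OC)c2)[C:4]([CH:3]2CC2)=[O:1])cc1`. No bond forms or breaks: this is a rotation about the carbon-nitrogen bond in a tertiary amide. C5 links N6 to the fused benzene ring, while C2 leads through one further methylene to the sulfur on that same ring. Energies and structures are those of OrbMol v2, which is a neural network potential.

The forecaster began with the link between C4 and N6, reasoning that it drew its stiffness from the nitrogen lone pair spreading into the carbonyl, and that at the saddle point this sharing would be lost as the lone pair turned away, the nitrogen pyramidalised and the bond stretched toward a single bond. An ordinary gas-phase tertiary amide served as the baseline, with nothing around to stabilise the polar ground state. The cyclopropyl group, donating through its bent bonds into the carbonyl, was judged to compete mildly with the nitrogen and trim the barrier, and its pressing on whichever ring methylene sat opposite O1 was thought to trim it a little further. The ring was taken to tie back C2 and C5 yet pucker freely enough to let the nitrogen pyramidalise, adding little penalty. C5, being benzylic and mildly electron-withdrawing, was mistakenly thought to favour the sharing slightly (an electron-withdrawing group on the nitrogen weakens it), while C2 counted as an ordinary alkyl carbon. The two rotamers were judged about equal in energy, with little effect on the barrier, and on that reasoning the forecaster committed to a figure and a bond length for the saddle point.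

C2 and C5 trade places: C2 is on the side of O1 in the starting form, C5 in the final form. The zero is the starting form, in gas-phase electronic energy, where nothing else is named. The path passes over a saddle point 18.1 kcal/mol above the start in electronic energy, and the thermal treatment gives 17.5 kcal/mol as the free energy of activation at 298 K (Grimme's treatment of low modes). The path was traced from a single starting conformer. For the barrier in electronic energy the forecast was 15.5 kcal/mol, 2.6 kcal/mol too low. End minus start comes to 0.9 kcal/mol in electronic energy, and the two count as level. The free energy of the step at 298 K comes to 0.6 kcal/mol. Just one of the two paths over the top was computed.

For the shape, start at the axis. In the starting form C4-N6 is 1.37 Å, at the top of the barrier 1.44 Å, in the final form 1.37 Å. The guess for the axis at the saddle point, 1.45 Å, turned out 0.01 Å too long. Then look at the nitrogen, where its three bonds meet. The total of the bond angles around N6 goes from 356° in the starting form to about 345° at the top of the barrier and to 358° in the final form. Now read the torsions from the carbonyl oxygen. The dihedral angle O1-C4-N6-C2 moves from about -5° through 72° at the top of the barrier to about 175°. The torsion O1-C4-N6-C5 reads -65° at the top of the barrier, against about -160° in the starting form and about 10° in the final form. At the top of the barrier both groups on N6 lean toward O1, one on each face of the carbonyl plane. The other two bonds at C4 finish the picture. C4-O1 is 1.22 Å in the starting form, 1.21 Å at the top of the barrier and 1.22 Å in the final form. In the starting form C4-C3 is 1.49 Å, at the top of the barrier 1.48 Å, in the final form 1.49 Å. The potential aims to copy ωB97M-V in def2-TZVPD.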